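Let me start from what the forecaster had in front of it. It could see the structures, the bonds that change, the level and the medium. It could see no number from the calculation: no energy, no length, no bond order, no charge.

I write the reaction down: `[H]/N=[CH:6]\[C:9](=N/[H])[NH:4]/[N:3]=N\C>>[H]/N=[CH:6]\[N:3]=N\C.N=[C:9]=[NH:4]`.

I read the reactant. C9 carries a doubly bonded imine nitrogen, N4 and C6. C6 carries one hydrogen and its own imine nitrogen. N4 carries one hydrogen and is bonded to N3. N3 is doubly bonded to a second nitrogen, and that nitrogen bears the methyl group.

Now the products. One fragment keeps C6 and the chain from N3 to the methyl group. The other keeps C9 with its two nitrogens. I commit to the bond list. C6-N3 forms. C9-C6 breaks. N4-N3 breaks. N4-C9 rises to a double bond. That makes one bond formed and two broken. The reacting atoms C6, C9, N4 and N3 form a ring of four atoms at the transition state.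

Now the forecaster's reasoning. The forecaster reasoned that a four-center rearrangement of this kind would be orbitally unfavorable. It expected the carbon-carbon bond to be strong and costly to break. It argued that the departing fragment with C9 should be a good leaving partner. The forecaster thought the group on N3 would help the new carbon-nitrogen bond. It thought the imine nitrogen on C6 would help that bond too. The forecaster judged that the cost should outweigh this help. It guessed one figure for the barrier from that balance.

The geometry comes next. The forecaster expected N4-N3 to start near a normal single bond and to be stretched at the saddle point. The forecaster reasoned that bond making should trail bond breaking in such shifts, so C6-N3 should still be long there. It guessed a figure for each of these two bonds. The forecaster reasoned that breaking and forming should each stand about midway. It expected the fragment with C9 to be still bent. The transition state should then be central.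

I turn to the calculation. What follows is electronic energy at M06-2X/def2-TZVP on geometries from B3LYP-D3(BJ)/def2-SVP in the gas phase wherever nothing else is named, with each barrier counted from the minimum at the reactant end of the path.

The overall balance comes out as a reaction energy of -2.1 kcal/mol in electronic energy between the minima at the two ends of the path at M06-2X/def2-TZVP//B3LYP-D3(BJ)/def2-SVP in the gas phase. Then the climb. Its height is a 76.2 kcal/mol barrier in electronic energy above the minimum at the reactant end of the path at M06-2X/def2-TZVP//B3LYP-D3(BJ)/def2-SVP in the gas phase. The blind forecast of 44.0 kcal/mol for the barrier in electronic energy above the minimum at the reactant end of the path at M06-2X/def2-TZVP//B3LYP-D3(BJ)/def2-SVP in the gas phase came out 32.2 kcal/mol too low.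

Next, the form of the path. The path runs in one stage.

I go to the geometry, one bond at a time. The new bond comes up now. The path ends with C6-N3 measuring 1.45 Å at the product end of the path, and the saddle point has C6-N3 measuring 1.64 Å at the transition state. The forecast of 2.05 Å for C6-N3 came out 0.41 Å too long.

On the nitrogen side I read N4-N3 measuring 1.35 Å at the reactant end of the path, then N4-N3 measuring 1.84 Å at the transition state. The forecast of 1.75 Å for N4-N3 came out 0.09 Å too short, which counts as a hit.

The carbon-carbon bond remains. There I read C9-C6 measuring 1.51 Å at the reactant end of the path, then C9-C6 measuring 1.72 Å at the transition state.

Now the look of the transition state. Charges are IAO charges and bond orders are Wiberg bond orders in the IAO basis, at B3LYP-D3(BJ)/def2-SVP. The new bond shows a bond order of 0.68 for C6-N3 at the transition state. The bond order of C9-C6 at the transition state, 0.62, is larger than that of N4-N3, 0.56. The bond between the two atoms that stay joined shows a bond order of 1.26 for N4-C9 at the transition state.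

I also check the charges on the two nitrogens that part. The reactant end has N4 with a charge of -0.20 e at the reactant end of the path, and the saddle point has N4 with a charge of -0.37 e at the transition state. For the other nitrogen the reactant end has N3 with a charge of -0.03 e at the reactant end of the path, and the saddle point has N3 with a charge of 0.02 e at the transition state.

How far has each bond come? C6-N3 has covered 67% of the way to its product bond order, while N4-N3 has covered 52% of the way to its product bond order. For the carbon-carbon bond, C9-C6 has covered 37% of the way to its product bond order. C6-N3 is further along than C9-C6 at the transition state, and C6-N3 is further along than N4-N3 at the transition state. The forecaster's guess that bond making would trail bond breaking does not hold. I close the count with one mean: the three forming and breaking bonds have made 52% of their change in bond order on average at the transition state.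

The blind forecast that the transition state would be central holds: the saddle point is central.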